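`C[N:3](C)Cc1cc(F)cc(F)c1.[CH3:2][F:7]`

I read the drawing first. N3 carries two methyl groups and a benzyl group. The ring of that benzyl group holds two fluorine atoms. C2 is a methyl carbon, with F7 as its one neighbour beside the three hydrogens.

Here is the step as drawn: `C[N:3](C)Cc1cc(F)cc(F)c1.[CH3:2][F:7]>>C[N+:3](C)(Cc1cc(F)cc(F)c1)[CH3:2].[F-:7]`.

I count the changes. N3-C2 forms. C2-F7 breaks. Both changing bonds meet at C2. Nothing on the ring changes between left and right, and the two methyl groups on N3 stay as they are. N3 ends with four carbons and a positive charge. F7 ends as a free anion.

As drawn, from left to right, this step is a Menshutkin reaction (an amine with an alkyl halide).

Now the expectations from the structures alone. The forecaster reasoned that fluoride was a poor leaving group. It reasoned that the carbon-fluorine bond was strong and short. The forecaster judged that the two ring fluorines would make the nitrogen lone pair somewhat less available. A high barrier above the complex should follow. The forecaster expected a late transition state, since the leaving group was poor and the ion pair would form only late. It reasoned that charge separation would need C2-F7 to stretch before N3-C2 tightened. The forecaster pictured a single event, with one stage and one transition state.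

I go to the calculation now. My plan is simple. I walk from the reactant end toward the product end.

What follows is electronic energy at B3LYP-D3(BJ)/ma-def2-SVP (with p functions on hydrogen) in a conductor-like polarizable continuum model of acetonitrile wherever nothing else is named, with each barrier counted from the complex of the two partners; the geometries were optimised in that medium too. The bond orders are of Wiberg's kind, in the IAO basis.

Where does the transition state lie? The transition state comes at 44% of the stretch of the path in which the bonds change.

I look at the two bonds on C2, N3-C2 and C2-F7. 44% into the stretch of the path in which the bonds change, the electronic energy at B3LYP-D3(BJ)/ma-def2-SVP (with p functions on hydrogen) in a conductor-like polarizable continuum model of acetonitrile stands at 17.2 kcal/mol above the complex of the two partners; N3-C2 is 2.04 Å long (bond order 0.42), C2-F7 is 1.84 Å long (0.41).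

The blind forecast that the transition state would be late does not hold: judged by how far the bond changes have come, the transition state is central.

Next, the height of the saddle point. The climb comes out as a 17.2 kcal/mol barrier in electronic energy above the complex of the two partners at B3LYP-D3(BJ)/ma-def2-SVP (with p functions on hydrogen) in a conductor-like polarizable continuum model of acetonitrile. Beside it stands a 22.4 kcal/mol barrier in electronic energy above the complex of the two partners at ωB97M-V/def2-TZVP//B3LYP-D3(BJ)/ma-def2-SVP (with p functions on hydrogen) in a conductor-like polarizable continuum model of acetonitrile.

The blind forecast of 35.0 kcal/mol for the barrier in electronic energy above the complex of the two partners at B3LYP-D3(BJ)/ma-def2-SVP (with p functions on hydrogen) in a conductor-like polarizable continuum model of acetonitrile lies 17.8 kcal/mol over the calculated value.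

I take each bond on C2 in turn. N3-C2 is half changed at 49% of the stretch of the path in which the bonds change, and C2-F7 is half changed at 43% of that stretch.

Turning to the sequence of the two bonds, the blind forecast that C2-F7 would change before N3-C2 along the path has the numbers leaning in its favour: they put C2-F7 ahead, though not by enough on every measure for a firm call.

And the shape of the whole stretch? The forecast that the path would run in one stage holds: along the path the bonds change in one stage.

I move on along the path, with my eye on N3-C2 and C2-F7 once more. 77% into the stretch of the path in which the bonds change, the electronic energy at B3LYP-D3(BJ)/ma-def2-SVP (with p functions on hydrogen) in a conductor-like polarizable continuum model of acetonitrile stands at 6.5 kcal/mol above the complex of the two partners; N3-C2 is 1.73 Å long (bond order 0.76), C2-F7 is 2.15 Å long (0.12). At 77% of that stretch the path is not yet at its end: the energy there lies 14.3 kcal/mol above the minimum at the product end of the path. The calculation gives a reaction energy in electronic energy between the minima at the two ends of the path at B3LYP-D3(BJ)/ma-def2-SVP (with p functions on hydrogen) in a conductor-like polarizable continuum model of acetonitrile that comes to -7.8 kcal/mol.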